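Look at which groups sit on the reacting atoms in this reaction: `C[N+:3](=[CH2:6])[N-:4]C(=O)C(F)(F)F.C[CH:9]=[CH2:5]>>C[N:3]1[CH2:6][CH2:5][C@H:9](C)[N:4]1C(=O)C(F)(F)F`. As drawn, from left to right, this step is a 1,3-dipolar cycloaddition of an azomethine imine to an alkene.

What do you see on the left? In the azomethine imine, N3 carries the positive formal charge, a methyl group and a double bond to C6, a methylene end. Its neighbour N4 carries the negative formal charge and a trifluoroacetyl group. The alkene is propene: C9 bears a methyl group and one hydrogen, and C5, at the other end of the double bond, is a methylene end.

And on the right? You now have one molecule, built around a five-membered ring that runs N3, C6, C5, C9, N4. Which bonds are new? Two bonds form: C6-C5 joins the two methylene carbons, and N4-C9 joins the acylated nitrogen to the carbon bearing the methyl group. What has gone from the left side? C6-N3 drops to a single bond, C5-C9 drops to a single bond, and the two formal charges are gone from N3 and N4. What does C9 become? It is a stereocentre, drawn with a defined configuration, with a methyl group, a hydrogen, C5 and N4 around it.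

The geometries come from B3LYP-D3(BJ)/def2-SVP and stay the same at both levels; reaction energies are differences between the separate, relaxed molecules of the two sides; the comparison is of electronic energies in the gas phase. This step's reaction energy reads -46.0 kcal/mol at M06-2X/def2-TZVP and -48.3 kcal/mol at ωB97M-V/def2-TZVP: a shift of -2.3 kcal/mol. For this class (494 counted steps), the shift has its median at -2.9 kcal/mol; -3.5 kcal/mol to -2.4 kcal/mol holds eight of ten; this step is among those counted and lies over that span. With a further step of this class in hand, its reaction energy at M06-2X/def2-TZVP less 2.9 kcal/mol stands for the one at ωB97M-V/def2-TZVP, usually to within 0.6 kcal/mol, as far as that span reaches from the median; what the margin covers is the shift's spread among the counted steps, not the error of either level. For this step the rule yields -46.0 kcal/mol less 2.9 kcal/mol, that is -48.9 kcal/mol, where ωB97M-V/def2-TZVP gives -48.3 kcal/mol, a gap of 0.6 kcal/mol, inside the margin; the rule aside, 2.3 kcal/mol separates the value at M06-2X/def2-TZVP from the value at ωB97M-V/def2-TZVP; since the margin is the span's longer side, a step beyond the end nearer the median can still lie inside it.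

How often such an estimate holds was counted on some computed cases of the class; for further cases it may hold less often.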